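We begin with what the forecaster could see: the structures, the bonds that change, the level and the medium, and no number of the calculation. Let us put the step on the board: `[C@H]1(Oc2c(-c3c[c:6]([cH:2][c:7](NC(c4ccc(C5CC5)cc4)=O)c3C)F)ncnc2N)CN(C(=O)C=C)CC1.[CH3:1]>>c1(c(C2C=[C:6]([C@@H:2]([CH3:1])[C:7](C=2C)NC(=O)c2ccc(cc2)C2CC2)F)ncnc1N)O[C@H]1CN(CC1)C(C=C)=O`. The drawing shows an addition of a small carbon radical to a ring carbon of a six-membered aromatic ring. We read the labels together. C2 carries a hydrogen and stands between C6, which bears the fluorine, and C7, which bears the amide nitrogen. In the product the new bond C2-C1 joins the methyl carbon to C2, and C2-C7 and C6-C2 each drop to a single bond.

Now let us follow the forecaster's reasoning. The forecaster reasoned that the new carbon-carbon bond would more than repay the aromatic stabilization given up. It expected a clearly exothermic step and an early transition state with the methyl carbon at a distance from C2. The forecaster pictured the unpaired electron of the adduct spread over C6, C7 and the ring carbon para to C2. The forecaster thought the nitrogen lone pair on C7 would stabilize that spin. The pyrimidine ring on the para carbon should add delocalization, and the fluorine was expected to be roughly neutral for spin. The forecaster reasoned that these effects should lower the barrier modestly relative to plain benzene. The forecaster judged the penalty from the neighbours of C2 to be small, since attack would come from above the ring onto a carbon carrying only hydrogen. It also expected dispersion attraction between the radical and the large substrate to help slightly. The forecaster concluded with one value for the barrier and one length for the forming bond.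

Now we turn to the calculation. Counting starts at the separate molecules, with gas-phase electronic energy. The origin of both energies and geometries is a neural network potential, OrbMol v2.

We look at the forming bond. The transition state has C2-C1 measuring 2.19 Å at the saddle point. The forecast of 2.30 Å for C2-C1 was 0.11 Å too long. Beside it we write C2-C1 measuring 1.54 Å in the path's last minimum.

The two ring bonds at C2 come next. The ring of the reactant has C2-C7 measuring 1.39 Å in the path's first minimum and C6-C2 measuring 1.38 Å in the path's first minimum. The saddle point shows C2-C7 measuring 1.41 Å in the transition state and C6-C2 measuring 1.40 Å at the saddle point. The product shows C2-C7 measuring 1.50 Å at the path's end and C6-C2 measuring 1.48 Å at the product end.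

Then we turn to the energies, and we write down a reaction energy of -22.6 kcal/mol between the isolated, relaxed molecules of both sides. For the height of the saddle point we have a barrier that comes to 5.7 kcal/mol, and the blind guess of 7.0 kcal/mol for the barrier proved 1.3 kcal/mol too high. The path started from a single initial conformer. The potential was fitted to ωB97M-V with def2-TZVPD. A fit to DFT on similar steps raised the energy of the separated reactants by four tenths of a kcal/mol.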